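Start with the bonds to be made and broken in `F[C:10](/[CH:7]=[CH:3]\[CH:4]=[CH:8]/[CH:11]=[CH2:2])=[CH2:1]>>F/[C:10]1=[CH:7]/[CH:3]=[CH:4]\[CH:8]=[CH:11]/[CH2:2][CH2:1]1`: C2-C1 forms, and no bond is drawn as breaking outright. The double bonds move along the chain. C10-C1, C3-C7, C8-C4 and C2-C11 each drop to a single bond, while C7-C10, C4-C3 and C11-C8 each rise to a double bond. What joins up? C1 and C2 are the two methylene ends of the chain. The product is a ring of eight carbons. What sits near the reacting atoms? Fluorine stands on C10, right next to C1.

You now have three questions. Does either end change its charge on the way? How long is the new bond at the transition state? How far have the other bonds moved? A word on conventions: the bond orders are of Wiberg's kind, in the IAO basis and the charges are IAO charges, at B3LYP-D3(BJ)/def2-SVP.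

Take the charges. In the open chain you read C1 with a charge of -0.32 e at the reactant end of the path and C2 with a charge of -0.25 e. The transition state then has C1 with a charge of -0.30 e at the transition state and C2 with a charge of -0.24 e.

And the new bond? The optimised structure has C2-C1 measuring 2.37 Å. Compare C2-C1 measuring 1.53 Å at the product end of the path. How far has it come? C2-C1 has covered 24% of the way to its product bond order at the transition state. At the two ends of the chain, the drawn double bonds show C10-C1 with a bond order of 1.53 and C2-C11 with a bond order of 1.57. Among the drawn single bonds you read C7-C10 with a bond order of 1.28, C11-C8 with a bond order of 1.33 and C4-C3 with a bond order of 1.33.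

Where does that place the saddle point? The transition state is early, and along the path the bonds change in one stage.

Now give the step its name. The step drawn here, read from left to right, is an 8 pi electrocyclic ring closure of an octatetraene. The barrier is counted from the lowest conformer of the tetraene; the reactant end of the computed path is a coiled form of the chain that lies above that conformer, so a height counted from that end is smaller and is not the barrier of the reaction.

How high is the climb? One convention comes in here: energies are given in free energy (low modes after Grimme, 1 M) at ωB97M-V/def2-TZVP//B3LYP-D3(BJ)/def2-SVP in the gas phase and a barrier is counted from the reactant at its lowest located minimum, unless something else is named. The calculation gives a barrier of 16.9 kcal/mol at ωB97M-V/def2-TZVP//B3LYP-D3(BJ)/def2-SVP in the gas phase, in free energy (low modes after Grimme, 1 M), above the reactant at its lowest located minimum. And where does the step end? You arrive at a reaction energy of -13.2 kcal/mol at ωB97M-V/def2-TZVP//B3LYP-D3(BJ)/def2-SVP in the gas phase, in free energy (low modes after Grimme, 1 M), between the reactant and the product, each at its lowest located minimum.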